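`C[C@@H:3]1[CH:8]=[C:9](c2cccc(C#N)c2)[CH2:4][N:6]=[N:5]1`

The bonds to be broken are C3-N5 and C4-N6, in `C[C@@H:3]1[CH:8]=[C:9](c2cccc(C#N)c2)[CH2:4][N:6]=[N:5]1>>C/[CH:3]=[CH:8]\[C:9](c1cccc(C#N)c1)=[CH2:4].[N:6]#[N:5]`. As drawn, from left to right, this step is a retro-Diels-Alder loss of dinitrogen from a 3,6-dihydropyridazine to a diene.

What is the reactant? It is a six-membered ring running through C3, C8, C9, C4, N6 and N5, with one double bond between C8 and C9 and another between N6 and N5.

What sits on these atoms? C3 is a stereocentre and bears a methyl group and one hydrogen. C8 bears one hydrogen. C9 bears a phenyl ring with a cyano group at its meta position. C4 is a methylene carbon.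

What becomes of the two nitrogens? With C3-N5 and C4-N6 broken, N5 and N6 have no partner but each other. N6-N5 rises to a triple bond, and the pair departs as dinitrogen.

What is made on the carbon side? No bond forms between atoms that stood apart in the reactant. C3-C8 rises to a double bond, C9-C4 rises to a double bond, and C8-C9 drops to a single bond. The open chain that results is the diene, with C3 and C4 at its ends of the conjugated stretch. C3 is no longer a stereocentre. The double bond C3-C8 is drawn cis, with the methyl group and C9 on the same side.

All barriers rest on electronic energies from B3LYP-D3(BJ)/def2-SVP; each barrier stands above the reactant at its lowest located minimum; every structure stays as optimised in the gas phase; a solvent model changes the energy alone. For this step a barrier of 13.6 kcal/mol in the gas phase stands beside one of 16.0 kcal/mol in a conductor-like polarizable continuum model of acetonitrile; the shift with the change of medium is +2.4 kcal/mol. Across the 345 steps counted in this class, the shifts centre on a median of +1.9 kcal/mol, with eight of ten inside +0.8 kcal/mol to +2.3 kcal/mol; this step is one of the counted; it lies above that span. For a further step that belongs to this class, add 1.9 kcal/mol to the value in the gas phase, and the result estimates that step's barrier in the conductor-like model of acetonitrile; the margin that goes with the estimate is 1.1 kcal/mol (so far does the span reach from its median); such a margin leaves the continuum model's own error aside; the margin of this class is larger than half of its median shift (1.1 kcal/mol against 1.9 kcal/mol): in eight of ten counted steps the barrier shifts the same way, by +0.8 kcal/mol at one end and +2.3 kcal/mol at the other. Taking this step as the case, 13.6 kcal/mol plus 1.9 kcal/mol is 15.5 kcal/mol, while the conductor-like model of acetonitrile gives 16.0 kcal/mol, and that leaves 0.5 kcal/mol, inside the margin; had nothing been added, 2.4 kcal/mol would lie between the two; the margin goes by the span's longer side, so a step past the end that lies nearer the median may still be inside it.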